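On first seeing the two structures, the forecaster thought of an ene-type transfer of a hydrogen atom running through one cyclic arrangement. Let me put the molecules before you for that thought: partner A is `[CH2:6]=N`, which bears C6 and H6, and partner B is `C=[C:8]=[N:7][C:4]#[C:1]C`, which bears C1, C4, N7 and C8. Written with its labels, the whole change is `C=[C:8]=[N:7][C:4]#[C:1]C.N=[CH2:6]>>[H]/N=[CH:6]/[C:1](C)=[C:4]=[N:7][CH:8]=C`.

What can you read off the drawing yourself? C1-C6 forms, and this joins the two molecules. C6-H6 breaks. C8-H6 forms. C1-C4 is drawn triple on the reactant side and double on the product side. N7-C4 is drawn single at the start and double at the end, and C8-N7 goes the opposite way. C1 carries a methyl group, and it keeps that group in the product `[H]/N=C/C(C)=C=NC=C`.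

Now the reasoning toward the barrier. The forecaster reasoned that a hydrogen on an imine carbon should be a poor one to hand over when set beside an allylic hydrogen. It reasoned that the carbon taking up the hydrogen would give the transfer no strong help. The methyl group on the alkyne carbon was expected to hinder the approach slightly, and it was also expected to stabilise the alkene that develops. The forecaster judged that the reaction should not release much energy. The forecaster concluded that the barrier should be that of an intermolecular ene reaction between unactivated partners.

And the geometry? The forecaster pictured the new carbon-carbon bond about midway in its formation at the saddle point. The hydrogen transfer was expected to be somewhat more advanced than that bond. The forecaster reasoned that bond making and bond breaking would be balanced and that the reaction energy would be close to neutral, so it expected a central transition state.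

That is all that the structures alone gave the forecaster. You now turn to the calculation, beginning with the geometry of the saddle point, where the reacting atoms form a ring of six. Where does the hydrogen sit on its way to C8? The optimised structure has C8-H6 at 1.34 Å at the transition state, and at the end of the journey you find C8-H6 at 1.10 Å at the product end of the path. On that distance, the blind forecast of 1.45 Å for C8-H6 at the transition state is 0.11 Å longer than the calculated value and counts as a hit.

How close have the two carbon atoms come? In the same structure you meet C1-C6 at 2.07 Å, to be set beside C1-C6 at 1.47 Å at the product end of the path. The blind forecast of 2.15 Å for C1-C6 at the transition state is 0.08 Å longer than the calculated value and counts as a hit.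

The bond that gives up the hydrogen completes the picture. It starts with C6-H6 at 1.10 Å at the reactant end of the path, and the saddle point shows C6-H6 at 1.38 Å at the transition state.

Lengths are one measure, bond orders are another. A word on terms before you use them: by bond order is meant the Wiberg bond order in the IAO basis, by charge the IAO charge, at B3LYP-D3(BJ)/def2-SVP. How far has each of the three bonds come? For the bond that receives the hydrogen, C8-H6 stands at 51% of its change in bond order at the transition state. For the bond that releases it, C6-H6 stands at 52% of its change in bond order. For the link between the two molecules, C1-C6 stands at 37% of its change in bond order. Across the set, the three forming and breaking bonds have made 47% of their change in bond order on average. As to the place of the saddle point on the path, the blind forecast that the transition state would be central holds: this is a central transition state.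

What does it cost each molecule to take up the shape that it has at the saddle point? Energies need a convention. Here it is: the level is ωB97M-V/def2-TZVP//B3LYP-D3(BJ)/def2-SVP in the gas phase and the energies are given in electronic energy, unless something else is named; a barrier is counted from the separated molecules. Bending and stretching the imine component takes an electronic distortion energy of partner A of 32.1 kcal/mol at B3LYP-D3(BJ)/def2-SVP in the gas phase. Its counterpart pays an electronic distortion energy of partner B of 39.2 kcal/mol at B3LYP-D3(BJ)/def2-SVP in the gas phase. Set against these two costs stands an electronic interaction energy of -24.4 kcal/mol between the two distorted partners at the transition state at B3LYP-D3(BJ)/def2-SVP in the gas phase.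

How high is the barrier, then? With the method of the geometry itself, the calculation finds a barrier in electronic energy above the separated molecules at B3LYP-D3(BJ)/def2-SVP in the gas phase that comes to 46.8 kcal/mol. The refined energy on that geometry yields a barrier in electronic energy above the separated molecules at ωB97M-V/def2-TZVP//B3LYP-D3(BJ)/def2-SVP in the gas phase that comes to 55.3 kcal/mol. For this height, the blind forecast of 33.0 kcal/mol for the barrier in electronic energy above the separated molecules at ωB97M-V/def2-TZVP//B3LYP-D3(BJ)/def2-SVP in the gas phase lies 22.3 kcal/mol under the calculated value.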